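`CO[c:7]1[cH:6][cH:4]o[cH:5]1.Clc1ccccc1[CH:2]=[O:8]`

As drawn, the methoxy group sits on C7 of the furan `CO[c:7]1[cH:6][cH:4]o[cH:5]1`, right next to C5, and the ring oxygen links C5 to C4. The aldehyde `[O:8]=[CH:2]c1ccccc1Cl` carries an ortho-chlorophenyl group on its carbonyl carbon C2, and O8 is the carbonyl oxygen. The whole change reads `CO[c:7]1[cH:6][cH:4]o[cH:5]1.Clc1ccccc1[CH:2]=[O:8]>>CO[C:7]1=[CH:6][C@H:4]2O[C@@H:5]1[O:8][C@@H:2]2c1ccccc1Cl`. The C4-C2 bond forms and the C5-O8 bond forms, so a new ring closes across the furan and its oxygen ends up as a bridge between C4 and C5. C6-C7 rises to a double bond that keeps the methoxy group on C7, while C4-C6 and C7-C5 drop to single bonds, and C2-O8 drops to a single bond as well. The step drawn here, read from left to right, is a hetero-Diels-Alder reaction of a diene with a heterodienophile.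

The forecaster reasoned that the methoxy group would make the furan a better donor. The ortho chlorine should make the carbonyl a better acceptor. The forecaster argued that the furan would have to give up the stabilization of its ring. The forecaster reasoned that the new C5-O8 bond should not be much stronger than the pi bond it replaces. The forecaster thought that an uncatalysed carbonyl partner would react sluggishly with a furan. The forecaster judged the bridged product tolerable and concluded that the reaction should release energy overall.

Now for the energies: what follows is electronic energy at ωB97M-V/def2-TZVP on geometries from B3LYP-D3(BJ)/def2-SVP in the gas phase, with each barrier counted from the separated molecules, wherever nothing else is named. The calculation finds a 22.5 kcal/mol barrier at ωB97M-V/def2-TZVP//B3LYP-D3(BJ)/def2-SVP in the gas phase, in electronic energy, above the separated molecules. The blind forecast of 27.0 kcal/mol for the barrier in electronic energy above the separated molecules at ωB97M-V/def2-TZVP//B3LYP-D3(BJ)/def2-SVP in the gas phase proved 4.5 kcal/mol too high.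

The count can also start from the complex that the two partners form. From that start the path shows a 29.6 kcal/mol barrier at ωB97M-V/def2-TZVP//B3LYP-D3(BJ)/def2-SVP in the gas phase, in electronic energy, above the complex of the two partners. The gap between the two starting points can also be read at the level of the geometries. Counted from the complex of the two partners the barrier in electronic energy at B3LYP-D3(BJ)/def2-SVP in the gas phase is 9.7 kcal/mol higher than counted from the separated molecules. One caution: in a basis of this size each partner borrows the other's basis functions once the two are close, which lowers the complex and the transition state by a few kcal/mol against the separated molecules (basis-set superposition).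

Next, keep the geometries and change the level of theory. Side by side, the barrier in electronic energy above the separated molecules in the gas phase, always with the saddle point and the minima on both sides as optimised at B3LYP-D3(BJ)/def2-SVP, comes to 21.7 kcal/mol at B3LYP-D3(BJ)/def2-SVP, 25.0 kcal/mol at B3LYP-D3(BJ)/def2-TZVP, 20.5 kcal/mol at M06-2X/6-31G(d) and 22.5 kcal/mol at ωB97M-V/def2-TZVP. Set against the level of the geometries, in electronic energy in the gas phase, the change from B3LYP-D3(BJ)/def2-SVP to B3LYP-D3(BJ)/def2-TZVP//B3LYP-D3(BJ)/def2-SVP raises the barrier, counted from the separated molecules, by 3.3 kcal/mol. The other comparison runs the opposite way: in electronic energy in the gas phase, the change from B3LYP-D3(BJ)/def2-SVP to M06-2X/6-31G(d)//B3LYP-D3(BJ)/def2-SVP lowers the barrier, counted from the separated molecules, by 1.2 kcal/mol.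

A continuum solvent comes last. Going from the gas phase to a conductor-like polarizable continuum model of acetonitrile at B3LYP-D3(BJ)/def2-SVP, in electronic energy, moves the barrier, counted from the separated molecules, by 0.3 kcal/mol: the two values count as about the same. With the second model of that solvent, going from the gas phase to the SMD (solvation model based on density) continuum model of acetonitrile at B3LYP-D3(BJ)/def2-SVP, in electronic energy, moves the barrier, counted from the separated molecules, by 0.4 kcal/mol: the two values count as about the same. Turning to the other solvent, going from the gas phase to a conductor-like polarizable continuum model of toluene at B3LYP-D3(BJ)/def2-SVP, in electronic energy, moves the barrier, counted from the separated molecules, by 0.2 kcal/mol: the two values count as about the same. Its second model closes the round: going from the gas phase to the SMD (solvation model based on density) continuum model of toluene at B3LYP-D3(BJ)/def2-SVP, in electronic energy, moves the barrier, counted from the separated molecules, by 0.2 kcal/mol: the two values count as about the same.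

That leaves where the step leads. The step comes out with a reaction energy of -4.3 kcal/mol at ωB97M-V/def2-TZVP//B3LYP-D3(BJ)/def2-SVP in the gas phase, in electronic energy, between the separate, relaxed molecules of the two sides. As for the energy balance, the blind forecast of -8.0 kcal/mol for the reaction energy in electronic energy between the separate, relaxed molecules of the two sides at ωB97M-V/def2-TZVP//B3LYP-D3(BJ)/def2-SVP in the gas phase proved 3.7 kcal/mol too low. The path has a reaction energy of 6.8 kcal/mol at ωB97M-V/def2-TZVP//B3LYP-D3(BJ)/def2-SVP in the gas phase, in electronic energy, between the minima at the two ends of the path. The same path also has a reaction energy of 14.7 kcal/mol at B3LYP-D3(BJ)/def2-SVP in the gas phase, in electronic energy, between the minima at the two ends of the path.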